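The drawing `Cc1ccc(C(=O)NC2CC2)cc1-c1cc2c[n:5][n:1](-[c:4]3[cH:6]ccc[c:7]3Cl)[c:2]2n([CH3:3])c1=O` is case A. Start at the methyl group on the benzene ring at its left end, pass the cyclopropyl amide on that ring, and cross to a pyridone fused to a pyrazole; the walk stops at N1, where a chlorophenyl ring hangs by N1-C4. The drawing `Cc1ccc(-n2nc(C(C)(C)C)cc2NC(=O)NCc2ccccc2Sc2ccc3n[n:10][c:9](-[c:14]4[c:12]([Cl:17])ccc(O)[cH:13]4)[n:11]3[cH:15]2)cc1` is case B. Start at its methylphenyl end, go through a pyrazole with a tertiary butyl group, then a urea, a benzyl carbon and a sulfur, and enter a pyridine ring fused to a triazole; the walk stops at C9, where a chlorinated phenol hangs by C14-C9. The step, each time, is a turn around the bond linking two aromatic rings, through the plane. Alike in the drawings is the pairing at the moving part: a benzene ring with chlorine on one flank and hydrogen on the other, joined to the azole member of a fused pair. Both energies and geometries stem from a neural network potential, OrbMol v2. Different at the moving part is the azole atom of the bond, nitrogen N1 in case A and carbon C9 in case B, and the neighbour on the fused side: a methyl group on the nitrogen bonded to C2 in case A, a ring hydrogen H15 on the carbon bonded to N11 in case B. The molecules differ in more than the groups beside the axis.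

Take case A. Around N1-C4 of case A, C7 bears a chlorine, C6 bears a hydrogen, C2 belongs to a fused ring and N5 is bare. Going through the plane brings C2 of case A past C6 and N5 past C7. Counting starts at the first minimum, with gas-phase electronic energy. The path of case A crosses a saddle point 23.3 kcal/mol above the start for case A. A single starting conformer stands behind each barrier. At the top the twist of one ring against the other of case A comes to 22°; it is about 65° at the outset and about 70° at the finish. The methyl hydrogen H3 now meets the ring hydrogen H6. On the edge where C2 of case A faces C6, the closest contact at the top is H3···H6 at 1.94 Å. The end of case A lies at 0.1 kcal/mol against the start, which counts as level. The potential imitates ωB97M-V/def2-TZVPD.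

Now take case B, where the hydroxyl group sits on the ring carbon bonded to C13. Around C14-C9 of case B, C13 bears a hydrogen, C12 bears a chlorine, N10 is bare and N11 belongs to a fused ring. In the flat form of case B C12 lines up with N10, and C13 with N11. The same count gives a barrier of 13.4 kcal/mol for case B. At the outset the twist about C14-C9 of case B is about 55°, at the top 0°, at the finish about 65°. Where C12 of case B passes N10, the nearest approach is Cl17···N10 at 2.86 Å. At the top, where C13 of case B meets N11, H13···H15 is down to 1.68 Å. The end of case B lies 5.0 kcal/mol above the start. The profile also holds a return barrier of case B of 8.4 kcal/mol. One way over the top was located for each molecule, and others may exist. Read side by side, the two paths leave this comparison. Case B passes over a barrier 9.9 kcal/mol lower than that of case A.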